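How high is the barrier of this step, when one saddle point can be quoted as several numbers?

Start with the drawing, `O=[N+]([O-])c1cccc([C:3]#[N+:4][O-:2])c1.C[C:7](F)=[CH2:1]>>C[C@:7]1(F)[O:2][N:4]=[C:3](c2cccc([N+](=O)[O-])c2)[CH2:1]1`. C3 carries an aryl ring with a nitro group in the meta position, and it is triple-bonded to N4, which bears O2. In the other molecule, C7 carries a methyl group and a fluorine, and C1 is a bare methylene end. As drawn, from left to right, this step is a 1,3-dipolar cycloaddition of a nitrile oxide to an alkene. C3-C1 forms and O2-C7 forms, C1-C7 drops to a single bond, and a ring of five atoms closes from C3, C1, C7, O2 and N4.

From these structures alone, what would one expect? The forecaster reasoned that the nitro-bearing aryl ring would make the dipole more electron poor and lower the barrier a little. It thought that the methyl group and fluorine on C7 would add some cost at the oxygen end, and that the small oxygen would keep this cost slight. The step was expected to release a great deal of energy because two pi bonds would be traded for two sigma bonds. The forecaster also reasoned that the linear dipole would become a five-membered ring with a carbon-nitrogen double bond, and that fluorine on the ring carbon bonded to oxygen would stabilise the product further.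

To put a number on the climb, fix the convention first: energies are given in electronic energy at ωB97M-V/def2-TZVP//B3LYP-D3(BJ)/def2-SVP in the gas phase, unless something else is named, and a barrier is counted from the separated molecules. The calculation gives a 13.7 kcal/mol barrier in electronic energy above the separated molecules at ωB97M-V/def2-TZVP//B3LYP-D3(BJ)/def2-SVP in the gas phase. The blind forecast of 13.0 kcal/mol for the barrier in electronic energy above the separated molecules at ωB97M-V/def2-TZVP//B3LYP-D3(BJ)/def2-SVP in the gas phase came out 0.7 kcal/mol too low, which counts as a hit.

Now go through the kinds of energy. With zero-point energy included, the figure is a 14.3 kcal/mol barrier in electronic energy with zero-point energy above the separated molecules at ωB97M-V/def2-TZVP//B3LYP-D3(BJ)/def2-SVP in the gas phase. Enthalpy brings a 14.0 kcal/mol barrier in enthalpy above the separated molecules at ωB97M-V/def2-TZVP//B3LYP-D3(BJ)/def2-SVP in the gas phase. Free energy in its plain harmonic form comes out as a 26.7 kcal/mol barrier in free energy (harmonic, 1 atm) above the separated molecules at ωB97M-V/def2-TZVP//B3LYP-D3(BJ)/def2-SVP in the gas phase.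

The treatment of low modes after Grimme gives each vibration an entropy between that of a harmonic oscillator and that of a free rotor, closer to the rotor the softer the vibration, while zero-point energy and enthalpy stay harmonic. That treatment yields a 27.5 kcal/mol barrier in free energy (low modes after Grimme, 1 atm) above the separated molecules at ωB97M-V/def2-TZVP//B3LYP-D3(BJ)/def2-SVP in the gas phase. The other standard state gives a 24.8 kcal/mol barrier in free energy (harmonic, 1 M) above the separated molecules at ωB97M-V/def2-TZVP//B3LYP-D3(BJ)/def2-SVP in the gas phase. With the Grimme treatment on that state, the figure is a 25.6 kcal/mol barrier in free energy (low modes after Grimme, 1 M) above the separated molecules at ωB97M-V/def2-TZVP//B3LYP-D3(BJ)/def2-SVP in the gas phase.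

Next, ask where the count begins. The second zero is the complex that the two partners form, and counting from that minimum gives a 19.0 kcal/mol barrier in electronic energy above the complex of the two partners at ωB97M-V/def2-TZVP//B3LYP-D3(BJ)/def2-SVP in the gas phase. The same zero carries a 20.6 kcal/mol barrier in free energy (harmonic, 1 M) above the complex of the two partners at ωB97M-V/def2-TZVP//B3LYP-D3(BJ)/def2-SVP in the gas phase. Counted from the complex of the two partners the barrier in electronic energy at B3LYP-D3(BJ)/def2-SVP in the gas phase is 8.7 kcal/mol higher than counted from the separated molecules. Keep basis-set superposition in mind: with a double-zeta basis, partners that sit close use each other's basis functions, so the complex and the saddle point both come out a few kcal/mol too low relative to the separated molecules.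

Where does the step lead? The path has a reaction energy of -54.3 kcal/mol in electronic energy between the minima at the two ends of the path at ωB97M-V/def2-TZVP//B3LYP-D3(BJ)/def2-SVP in the gas phase. The geometry method gives a reaction energy of -43.7 kcal/mol in electronic energy between the minima at the two ends of the path at B3LYP-D3(BJ)/def2-SVP in the gas phase. The separated sides have a reaction energy of -59.6 kcal/mol in electronic energy between the separate, relaxed molecules of the two sides at ωB97M-V/def2-TZVP//B3LYP-D3(BJ)/def2-SVP in the gas phase. The blind forecast of -45.0 kcal/mol for the reaction energy in electronic energy between the separate, relaxed molecules of the two sides at ωB97M-V/def2-TZVP//B3LYP-D3(BJ)/def2-SVP in the gas phase came out 14.6 kcal/mol too high.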